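Which bonds have to be made and broken in `CO[C:9]1=[C:2](C2CCC2)[CH2:3][O:6][C:8](=O)[CH2:5]1>>CO[C:9]([C:2](C1CCC1)=[CH2:3])=[CH2:5].O=[C:8]=[O:6]`, and what barrier does the calculation give for that change? As drawn, from left to right, this step is a retro-hetero-Diels-Alder loss of carbon dioxide from a 3,6-dihydro-2-pyranone to a diene. The two bonds that have to break are C5-C8 and C3-O6. The other four changes lie between atoms already joined in the reactant. C5-C9 rises to a double bond, C2-C3 rises to a double bond, O6-C8 rises to a double bond, and C9-C2 drops to a single bond. In the reactant, `CO[C:9]1=[C:2](C2CCC2)[CH2:3][O:6][C:8](=O)[CH2:5]1`, six atoms make up the ring, in the sequence C9, C2, C3, O6, C8, C5. C9 and C2 carry the double bond of the ring. C9 also bears a methoxy group outside the ring, and C2 bears a cyclobutyl group, attached through one of its ring carbons. C3 is a methylene group between C2 and the ring oxygen O6. C8 is the carbonyl carbon of the cyclic ester: it is bonded to O6, to C5 and to an unlabelled carbonyl oxygen outside the ring. C5 is a second methylene group, between C8 and C9. No bond of the methoxy group or of the cyclobutyl group stands among those that change, and no hydrogen moves from one atom to another. The six-membered ring opens into two molecules. C8 leaves with O6 and the carbonyl oxygen as carbon dioxide, `O=C=O`. C5, C9, C2 and C3 make up the open chain of the diene `[CH2:5]=[C:9](OC)[C:2](=[CH2:3])C1CCC1`, with methylene ends at C5 and C3. Counted from the reactant at its lowest located minimum: electronic energies, gas phase, geometries from B3LYP-D3(BJ)/def2-SVP throughout. This step's barrier is 28.9 kcal/mol at B3LYP-D3(BJ)/def2-SVP and 33.2 kcal/mol at ωB97M-V/def2-TZVP: it moves by +4.3 kcal/mol. Of its class 476 steps are computed alike: for them that move has a median of +5.8 kcal/mol, and eight of ten lie between +4.9 kcal/mol and +7.3 kcal/mol: this step lies under the lower end of that span. Add the class's median to a barrier at B3LYP-D3(BJ)/def2-SVP: in eight of ten or more of these steps the sum lay within 1.5 kcal/mol of the barrier at ωB97M-V/def2-TZVP; on a next step of the class allow for as much. For this step the sum is 34.7 kcal/mol and the barrier at ωB97M-V/def2-TZVP 33.2 kcal/mol: 1.5 kcal/mol apart, within the allowance.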